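`[CH2:4]=[N+:3]=[N-:7].C/[CH:6]=[CH:9]/C>>C[C@H:6]1[CH2:4][N:3]=[N:7][C@@H:9]1C`

`[CH2:4]=[N+:3]=[N-:7].CO/[CH:9]=[CH:6]/C>>CO[C@@H:9]1[N:7]=[N:3][CH2:4][C@H:6]1C`

Each of the two reactions drawn here, read from left to right, is a 1,3-dipolar cycloaddition of a diazo compound to an alkene.

Single change between the two: the group on C9 is a methyl group in the methyl member and a methoxy group, attached through its oxygen, in the methoxy member. The rest of the drawings is shared. The diazo partner in both is diazomethane, a chain of C4, N3 and N7 with a formal plus charge on N3 and a formal minus charge on N7. The alkene partner has its double bond between C6 and C9, drawn trans, and C6 carries a methyl group in both members. C9 is itself a reacting atom: the varied group sits directly on an atom that gains a bond. Two bonds form, C4-C6 and N7-C9. None breaks as drawn; C4-N3 drops to a single bond and C6-C9 drops to a single bond. Each product is a five-membered ring of C4, N3, N7, C9 and C6, with a double bond between N3 and N7, and C6 and C9 keep their groups.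

Each structure is the one optimised at B3LYP-D3(BJ)/def2-SVP, whatever the level of its energy; the two barriers have the same kind of zero: the separated molecules; the numbers compared are electronic energies in the gas phase; a gap is called only where it is larger than 1.0 kcal/mol. At B3LYP-D3(BJ)/def2-SVP, the methyl member has a barrier of 15.4 kcal/mol and the methoxy member one of 17.1 kcal/mol, a gap of 1.7 kcal/mol with the methyl member as the lower. At ωB97M-V/def2-TZVP the barrier is 19.0 kcal/mol for the methyl member and 21.1 kcal/mol for the methoxy member: the methyl member has the lower barrier, by 2.1 kcal/mol. From B3LYP-D3(BJ)/def2-SVP to ωB97M-V/def2-TZVP the methyl member's barrier moves by +3.6 kcal/mol and the methoxy member's by +4.0 kcal/mol: the gap (the methoxy member's barrier less the methyl member's) goes from +1.7 kcal/mol to +2.1 kcal/mol and so moves by 0.4 kcal/mol. Taking the counted pairs of the class together, 122 pairs of 139 reactions, a single barrier moves by a median of 3.6 kcal/mol, the gap of a pair by a median of 0.3 kcal/mol, signs left aside; eight of ten gaps stay within 0.6 kcal/mol; where the gap is called at B3LYP-D3(BJ)/def2-SVP, in 102 pairs, the order holds at ωB97M-V/def2-TZVP in 99, turns in none and is too close to call in 3; this pair is among those counted. Turning to a further pair of the class, the gap at ωB97M-V/def2-TZVP is usually found within 0.6 kcal/mol of the gap at B3LYP-D3(BJ)/def2-SVP; a single barrier is another matter: its median move, 3.6 kcal/mol, is at least twice the gap's, 0.3 kcal/mol; what is counted is what the change of level does to a pair's gap, not the error of either level. This pair's gap moves by 0.4 kcal/mol, within the allowance of 0.6 kcal/mol; the order of the two holds, with the methyl member the lower at B3LYP-D3(BJ)/def2-SVP as at ωB97M-V/def2-TZVP.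

How often such an estimate holds was counted on some computed cases of the class; for further cases it may hold less often.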